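The question is how high the barrier is for the step from `CC=O` and `CC(C)OO` to `C=CC` and `CC(O)OO`, and how far that number differs from level to level.

In `C[CH:7]=[O:5]`, C7 carries a methyl group and a hydrogen, and its double bond runs to O5. In `C[CH:9]([O:4]O)[CH3:2]`, C9 carries a methyl group, the methyl carbon C2 and O4, the inner oxygen of the hydroperoxy group. H2 is one of the three hydrogens on C2. Reading across to the products, O4-C7 and H2-O5 are new bonds, while C2-H2 and C9-O4 break. C7-O5 drops to a single bond and C9-C2 rises to a double bond. So O4 passes from C9 to C7, and H2 passes from C2 to O5, in the same step. At the saddle point the reacting atoms form a ring of six atoms: C7, O4, C9, C2, H2 and O5.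

The saddle point and the minima on both sides were optimised at B3LYP-D3(BJ)/def2-SVP, in gas phase; every other level is a single point on those geometries. What barrier does the geometry's own level give? What do the other two levels give for this saddle point? What are the reaction energies? And how large is each shift?

Barriers are counted from the separated molecules; unless something else is named they are given in electronic energy, in the gas phase, at B3LYP-D3(BJ)/def2-SVP. For the optimised saddle point, the calculation gives a barrier in electronic energy above the separated molecules at B3LYP-D3(BJ)/def2-SVP in the gas phase that comes to 40.5 kcal/mol. Next comes a barrier in electronic energy above the separated molecules at B3LYP/def2-SVP//B3LYP-D3(BJ)/def2-SVP in the gas phase that comes to 46.3 kcal/mol. The third level yields a barrier in electronic energy above the separated molecules at ωB97M-V/def2-TZVP//B3LYP-D3(BJ)/def2-SVP in the gas phase that comes to 47.8 kcal/mol.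

Now the reaction energies, with the step read from left to right. The optimised minima have a reaction energy in electronic energy between the separate, relaxed molecules of the two sides at B3LYP-D3(BJ)/def2-SVP in the gas phase that comes to 7.7 kcal/mol. Next comes a reaction energy in electronic energy between the separate, relaxed molecules of the two sides at B3LYP/def2-SVP//B3LYP-D3(BJ)/def2-SVP in the gas phase that comes to 7.5 kcal/mol. The third level yields a reaction energy in electronic energy between the separate, relaxed molecules of the two sides at ωB97M-V/def2-TZVP//B3LYP-D3(BJ)/def2-SVP in the gas phase that comes to 6.0 kcal/mol.

What does the dispersion term contribute to the geometry's own level? At B3LYP-D3(BJ)/def2-SVP, in electronic energy, the D3(BJ) dispersion term lowers the barrier, counted from the separated molecules, by 5.8 kcal/mol. And what of the move to the third level? Going from B3LYP-D3(BJ)/def2-SVP to ωB97M-V/def2-TZVP//B3LYP-D3(BJ)/def2-SVP, in electronic energy in the gas phase, raises the barrier, counted from the separated molecules, by 7.2 kcal/mol.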